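What sits on the reacting atoms? Read it off the drawing: `CC(=O)[C:7]#[N+:1][S-:4].C[C:9](c1c(F)c(F)c(F)c(F)c1F)=[O:6]>>CC(=O)[C:7]1=[N:1][S:4][O:6][C@@:9]1(C)c1c(F)c(F)c(F)c(F)c1F`. In the first molecule, C7 carries an acetyl group and is triple-bonded to N1, and N1 is bonded to S4 in turn. In the second, C9 carries a methyl group and a pentafluorophenyl ring, and it is double-bonded to O6. Does any reacting atom carry a hydrogen? None does.

As drawn, from left to right, this step is a 1,3-dipolar cycloaddition of a nitrile sulfide to a carbonyl group. This way round is one of two ways in which these two partners could add; calculation alone does not settle which way such partners take in an experiment.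

What is each molecule, then? The first reactant is the nitrile sulfide, a chain of C7, N1 and S4 with a formal positive charge on N1 and a formal negative charge on S4. The second reactant is a ketone, and O6 is its carbonyl oxygen. On the right you have one molecule, built on a five-membered ring that holds a nitrogen, a sulfur and an oxygen in a row.

Which bonds are new on the product side? You count two: C7-C9 forms between the two carbons, and S4-O6 forms between sulfur and oxygen. And which are gone? No atom loses a partner outright. C9-O6 drops to a single bond, and C7-N1, drawn triple on the left, is drawn double on the right. N1 and S4 carry no formal charge in the product. Look at C9 there: its four neighbours are the methyl carbon, the ring carbon of the pentafluorophenyl group, O6 and C7, and the drawing gives it one configuration.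

The geometries come from B3LYP-D3(BJ)/def2-SVP and stay the same at both levels; electronic energies in the gas phase are used throughout; each reaction energy is taken between the separate, relaxed molecules of the two sides. From B3LYP-D3(BJ)/def2-SVP to B3LYP-D3(BJ)/def2-TZVP this step's reaction energy goes from -18.2 kcal/mol to -18.0 kcal/mol, a shift of +0.2 kcal/mol. Among the 67 steps counted for this class, shifts run from +2.2 kcal/mol to +3.8 kcal/mol in eight cases of ten, with a median of +3.0 kcal/mol; this step is not among those counted; it lies under that span. For a further step in this class, add 3.0 kcal/mol to its reaction energy at B3LYP-D3(BJ)/def2-SVP to estimate the one at B3LYP-D3(BJ)/def2-TZVP, give or take 0.8 kcal/mol, as far as that span reaches from the median; it is the shift's spread that the margin measures: how near either level comes to the true value is another matter. This step by the rule: -18.2 kcal/mol plus 3.0 kcal/mol comes to -15.2 kcal/mol; at B3LYP-D3(BJ)/def2-TZVP the calculation gives -18.0 kcal/mol, a gap of 2.8 kcal/mol, outside the margin; taken over unchanged, the value at B3LYP-D3(BJ)/def2-SVP would lie 0.2 kcal/mol from the one at B3LYP-D3(BJ)/def2-TZVP: closer than the rule's estimate. For steps of this kind the more reliable ωB97M-V/def2-TZVP puts the reaction energy about 11 kcal/mol lower than B3LYP-D3(BJ)/def2-TZVP does, which would make it about -29 kcal/mol for this step.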